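In `Fc1c(F)c(F)c(-[c:7]2[n:9][n:6][n:5](-c3ccccc3)[n:8]2)c(F)c1F` a five-membered ring of one carbon and four nitrogen atoms carries two aryl groups: a pentafluorophenyl group on C7 and a phenyl group on N5. N8 stands between these two substituted atoms, while N9 and N6 are bonded to each other, with N9 next to C7 and N6 next to N5. The step as drawn is `Fc1c(F)c(F)c(-[c:7]2[n:9][n:6][n:5](-c3ccccc3)[n:8]2)c(F)c1F>>Fc1c(F)c(F)c([C:7]#[N+:8][N-:5]c2ccccc2)c(F)c1F.[N:9]#[N:6]`. The step drawn here, read from left to right, is a loss of dinitrogen from a 2,5-disubstituted tetrazole to a nitrile imine.

Two ring bonds break, C7-N9 and N5-N6. N9 and N6 leave as `[N:9]#[N:6]`, with N6-N9 drawn as a triple bond. C7, N8 and N5 stay together with both aryl groups in `Fc1c(F)c(F)c([C:7]#[N+:8][N-:5]c2ccccc2)c(F)c1F`, where C7-N8 is drawn as a triple bond, N8 bears a formal positive charge and N5 a formal negative charge.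

The saddle point and the minima on both sides were optimised at B3LYP-D3(BJ)/def2-SVP, and each further level is a single point on those geometries. How high is the barrier to this loss of dinitrogen? What value does each further level give on the same structures? And what energy separates the two sides of the equation?

Barriers are counted from the reactant at its lowest located minimum; unless something else is named they are given in electronic energy, in the gas phase, at B3LYP-D3(BJ)/def2-SVP. For the tetrazole, the calculation finds a barrier in electronic energy above the reactant at its lowest located minimum at B3LYP-D3(BJ)/def2-SVP in the gas phase that comes to 37.5 kcal/mol. The first single point on these structures yields a barrier in electronic energy above the reactant at its lowest located minimum at ωB97M-V/def2-TZVP//B3LYP-D3(BJ)/def2-SVP in the gas phase that comes to 46.9 kcal/mol. The next single point provides a barrier in electronic energy above the reactant at its lowest located minimum at ωB97X-D/def2-TZVP//B3LYP-D3(BJ)/def2-SVP in the gas phase that comes to 46.5 kcal/mol.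

Now the two sides of the equation, with the tetrazole on one and the separated products on the other. The optimised structures have a reaction energy of 18.2 kcal/mol in electronic energy between the separate, relaxed molecules of the two sides at B3LYP-D3(BJ)/def2-SVP in the gas phase. The first single point assigns the step a reaction energy of 22.2 kcal/mol in electronic energy between the separate, relaxed molecules of the two sides at ωB97M-V/def2-TZVP//B3LYP-D3(BJ)/def2-SVP in the gas phase. The next one assigns it a reaction energy of 20.5 kcal/mol in electronic energy between the separate, relaxed molecules of the two sides at ωB97X-D/def2-TZVP//B3LYP-D3(BJ)/def2-SVP in the gas phase.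

How great is the difference in the barrier for each single point? Set against B3LYP-D3(BJ)/def2-SVP, ωB97M-V/def2-TZVP//B3LYP-D3(BJ)/def2-SVP raises the barrier, counted from the reactant at its lowest located minimum, by 9.4 kcal/mol, both in electronic energy in the gas phase. For the remaining level, set against B3LYP-D3(BJ)/def2-SVP, ωB97X-D/def2-TZVP//B3LYP-D3(BJ)/def2-SVP raises the barrier, counted from the reactant at its lowest located minimum, by 8.9 kcal/mol, both in electronic energy in the gas phase.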